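In `[CH:1]#[N+:5][NH-:3].CC(C)C[CH:2]=[CH2:7]>>CC(C)C[C@H:2]1[NH:3][N:5]=[CH:1][CH2:7]1`, two bonds have to be made, C1-C7 and N3-C2. As drawn, from left to right, this step is a 1,3-dipolar cycloaddition of a nitrile imine to an alkene. The nitrile imine `[CH:1]#[N+:5][NH-:3]` is a chain of three heavy atoms: C1, which bears one hydrogen, is triple-bonded to N5, and N5 is singly bonded to N3, which also bears one hydrogen. N5 carries a formal positive charge and N3 a formal negative charge. The alkene `CC(C)C[CH:2]=[CH2:7]` has its double bond between C7, a terminal methylene end, and C2, which bears one hydrogen and an isobutyl group. The product `CC(C)C[C@H:2]1[NH:3][N:5]=[CH:1][CH2:7]1` is one uncharged molecule with a five-membered ring of C2, N3, N5, C1 and C7. No bond between labelled atoms is gone from the drawing. C1-N5 is a double bond on the product side, and C7-C2 drops to a single bond. C2 is drawn there as a stereocentre, and C7 is a ring methylene group joined to C1 and C2. A reaction energy is the difference between the separate, relaxed molecules of the two sides; the comparison is of electronic energies in the gas phase; only the level of the energy changes: the geometries are those of B3LYP-D3(BJ)/def2-SVP. This step's reaction energy is -63.5 kcal/mol at B3LYP-D3(BJ)/def2-SVP and -68.5 kcal/mol at ωB97M-V/def2-TZVP; that is a shift of -5.0 kcal/mol. For this class (323 counted steps), the same change of level shifts the reaction energy by -5.1 kcal/mol in the median, by -6.4 kcal/mol to -2.9 kcal/mol in eight of ten; this step, one of those counted, lies inside that span. With a further step of this class in hand, take 5.1 kcal/mol off the value at B3LYP-D3(BJ)/def2-SVP, and the result estimates its reaction energy at ωB97M-V/def2-TZVP, with a margin of 2.2 kcal/mol, that span's farthest reach from its median; such a margin covers the move from one level to the other and says nothing of the error left at the second. Worked on this step, -63.5 kcal/mol less 5.1 kcal/mol makes -68.6 kcal/mol, against -68.5 kcal/mol at ωB97M-V/def2-TZVP, 0.1 kcal/mol away, inside the margin.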